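Start with what sits at the reacting atoms in `FC(F)[C@@H:6]1[CH:9]=[CH:7][CH:1]=[CH:8]1>>FC(F)[C:6]1=[CH:9][CH:7]=[CH:1][CH2:8]1`. C6 carries the difluoromethyl group and H6, and it is the one saturated carbon of the ring. Its two ring neighbours are C8 and C9, and each of them carries one hydrogen and sits in a double bond. The step drawn here, read from left to right, is a [1,5]-sigmatropic hydrogen shift.

The reactant `FC(F)[CH:6]1[CH:9]=[CH:7][CH:1]=[CH:8]1` is a ring of five carbons holding two double bonds. Going round from C6, the ring runs C9, C7, C1, C8 and back to C6. The double bonds are C9-C7 and C1-C8, C7-C1 is the single bond between them, and C6-C9 is a single bond from the saturated carbon into that unit. The difluoromethyl group is one carbon bearing two fluorines and one hydrogen, bonded to C6. It appears unchanged on both sides of the arrow, and the five ring carbons keep their order round the ring.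

One bond to hydrogen breaks and one forms: H6-C6 breaks, and H6-C8 forms. In the same step, four carbon-carbon bonds of the ring change: C6-C9 rises to a double bond, C7-C1 rises to a double bond, C9-C7 drops to a single bond, and C1-C8 drops to a single bond.

The product `FC(F)[C:6]1=[CH:9][CH:7]=[CH:1][CH2:8]1` keeps the ring of five carbons. What is new in it: C6 bears the difluoromethyl group and sits in a double bond, and C8 is the saturated ring carbon, a methylene holding the former H6 and the hydrogen it carried from the start.

The geometries come from B3LYP-D3(BJ)/def2-SVP; the barriers, electronic energies in the gas phase, count from the reactant at its lowest located minimum. 27.0 kcal/mol at B3LYP-D3(BJ)/def2-SVP, 28.4 kcal/mol at B3LYP-D3(BJ)/def2-TZVP: this step's barrier moves by +1.4 kcal/mol between the two. In its class, 502 steps computed alike, the same change comes to +1.4 kcal/mol in the median and to between +0.7 kcal/mol and +1.9 kcal/mol in eight of ten: this step lies inside that span. What to allow for on a next step of this class computed alike: 0.7 kcal/mol around the barrier at B3LYP-D3(BJ)/def2-SVP with the class's median added, as in eight of ten or more of these steps. For this step too the sum came within the allowance: 28.4 kcal/mol, 0.0 kcal/mol from its barrier at B3LYP-D3(BJ)/def2-TZVP.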